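The question is which bonds change in this one step from an open-chain hydroxy amino amide to a cyclobutane, and what barrier the step carries. In `C[CH:7](O)CC(N)[C:5](N)=[O:6]>>C[C:7]1(O)CC(N)[C:5]1(N)[OH:6]`, the bonds to be made are C7-C5 and O6-H7, the bond to be broken is C7-H7, and C5-O6 drops to a single bond. Steps of two public data sets, computed anew, with the same pattern of forming, breaking and order-changing bonds between the same elements make up its class. The reactant `C[CH:7](O)CC(N)[C:5](N)=[O:6]` is a chain of five carbons: a methyl group, then C7, then a methylene group, then a carbon bearing an amino group, then C5. C7 is a secondary alcohol carbon, and it bears the methyl group, a hydroxyl group, the methylene group and H7. C5 is the carbonyl carbon of a primary amide, and it bears O6 as a double-bonded oxygen, the amide nitrogen and the carbon with the amino group. Two carbons stand between C7 and C5, and each of them keeps all its bonds. H7 passes from C7 to O6, from the alcohol carbon to the carbonyl oxygen. The hydroxyl group on C7 keeps its own hydrogen and stays in place. At the saddle point the reacting atoms C7, C5, O6 and H7 form a ring of four atoms. The product `C[C:7]1(O)CC(N)[C:5]1(N)[OH:6]` is new in its four-membered carbon ring, closed by C7-C5 through the two carbons of the chain: C7 now bears the methyl group and the hydroxyl group, and C5 now bears a hydroxyl group made of O6 and the former H7, beside an amino group. On geometries from B3LYP-D3(BJ)/def2-SVP throughout: electronic energies in the gas phase, with barriers from the minimum at the reactant end of the path. Between B3LYP/def2-SVP and B3LYP-D3(BJ)/def2-SVP this step's barrier moves by -1.0 kcal/mol: from 81.6 kcal/mol to 80.6 kcal/mol. Among the 95 steps of its class computed alike the median move is -0.5 kcal/mol; between -1.4 kcal/mol and 0.0 kcal/mol lie eight of ten: this step lies inside that span. Between B3LYP/def2-SVP and B3LYP-D3(BJ)/def2-SVP the class's median move is small, -0.5 kcal/mol: on a next step of this class computed alike it is the allowance that counts: 0.9 kcal/mol around the barrier at B3LYP/def2-SVP with the median added, as in eight of ten or more of these steps. For this step the sum is 81.1 kcal/mol and the barrier at B3LYP-D3(BJ)/def2-SVP 80.6 kcal/mol: 0.5 kcal/mol apart, within the allowance; taken as it is, the barrier at B3LYP/def2-SVP misses that at B3LYP-D3(BJ)/def2-SVP by 1.0 kcal/mol; this step is itself among the 95 steps counted.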